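On seeing the structures, the forecaster thought of the substituents on the alkene as the deciding feature. The step as drawn is `CC[N+:6](=[CH2:4])[O-:8].C/[CH:3]=[CH:7]/C(F)(F)F>>CC[N:6]1[CH2:4][C@@H:7](C(F)(F)F)[C@H:3](C)[O:8]1`. The step drawn here, read from left to right, is a 1,3-dipolar cycloaddition of a nitrone to an alkene. Partner A is `[CH2:4]=[N+:6]([O-:8])CC`, which bears C4, N6 and O8, and partner B is `C/[CH:3]=[CH:7]/C(F)(F)F`, which bears C3 and C7. In partner A, N6 stands between C4, a methylene end, and O8, and it carries the ethyl group. In partner B, C7 bears the trifluoromethyl group and C3 the methyl group. C4-C7 and O8-C3 form, and the product is a five-membered ring.

The forecaster reasoned that the trifluoromethyl group would pull density out of the alkene and, probably mistakenly, that it would make C7 the electrophilic end, which is more likely the far carbon, C3. The methyl group was thought to push density toward C7 and, probably also mistakenly, to leave C3 the more electron-rich end, though such a push would make C7 the richer one. The forecaster mistook C4, unsubstituted and easy to approach, for the nucleophilic end of partner A, which in a nitrone is the oxygen. On the forecaster's premises, C4-C7 should then be the more advanced contact, with O8-C3 clearly longer. The forecaster judged the alkene to be only moderately activated, since a trifluoromethyl group should lower its empty orbital less than a carbonyl would, and it reasoned toward a figure for the barrier from there. The forecaster reasoned that both bonds would still be long and the ring far from its final geometry, with the transition state central on the path.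

The calculation begins with the saddle point itself. The optimised structure has a single imaginary frequency of 371i cm-1, and along the path the bonds change in one stage. At the methylene end of partner A there stands C4-C7 at 2.19 Å at the transition state, and the forecast of 2.15 Å for C4-C7 was 0.04 Å too short, which counts as a hit. The other contact comes with O8-C3 at 2.06 Å. The forecast of 2.30 Å for O8-C3 was 0.24 Å too long. For comparison, the path ends with C4-C7 at 1.55 Å at the product end of the path and O8-C3 at 1.44 Å.

Bond orders give the second measure of the saddle point. By bond order is meant the Wiberg bond order in the IAO basis, by charge the IAO charge, at B3LYP-D3(BJ)/def2-SVP. The two new contacts carry a C4-C7 bond order of 0.38 at the transition state and an O8-C3 bond order of 0.37. Inside the two partners the calculation has a C4-N6 bond order of 1.39, a C7-C3 bond order of 1.46 and an N6-O8 bond order of 1.21. On average the two forming bonds stand at 38% of their change in bond order. The blind forecast that the transition state would be central does not hold: this is an early transition state.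

Between the partners, the gap from the HOMO of partner B to the LUMO of partner A at B3LYP-D3(BJ)/def2-SVP, 7.1 eV, is larger than the gap from the HOMO of partner A to the LUMO of partner B at B3LYP-D3(BJ)/def2-SVP, 5.6 eV, and partner A has given up 0.04 e of charge at the transition state.

The energy of the step comes next. The setting, unless another is named: electronic energy, PBE0-D3(BJ)/def2-TZVP//B3LYP-D3(BJ)/def2-SVP, the gas phase, with a barrier measured from the complex of the two partners. The step as a whole has a reaction energy of -29.1 kcal/mol at PBE0-D3(BJ)/def2-TZVP//B3LYP-D3(BJ)/def2-SVP in the gas phase, in electronic energy, between the minima at the two ends of the path. For the cost of reaching the saddle point, the 13.0 kcal/mol of electronic energy to distort partner A, the 11.0 kcal/mol of electronic energy to distort partner B and the electronic interaction energy of -21.9 kcal/mol between them add up to the barrier of 2.1 kcal/mol in electronic energy above the separated molecules at B3LYP-D3(BJ)/def2-SVP in the gas phase. The height that counts in the setting named above comes out as a barrier of 12.6 kcal/mol at PBE0-D3(BJ)/def2-TZVP//B3LYP-D3(BJ)/def2-SVP in the gas phase, in electronic energy, above the complex of the two partners. The blind forecast of 14.0 kcal/mol for the barrier in electronic energy above the complex of the two partners at PBE0-D3(BJ)/def2-TZVP//B3LYP-D3(BJ)/def2-SVP in the gas phase was 1.4 kcal/mol too high, which counts as a hit.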